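What barrier does the step `C1(=O)c2c(cccc2)C(=O)N1Cc1[c:9](nc(c(CC)c1)C)[O-:4].[CH3:7][Cl:1]>>c1cc2C(=O)N(C(c2cc1)=O)Cc1cc(CC)c(n[c:9]1[O:4][CH3:7])C.[Cl-:1]` face, and how long are O4-C7 and C7-Cl1 at the saddle point?

Seeing only the structures, the forecaster pictured O4 attacking C7 from the back side with chloride leaving opposite. The forecaster reasoned that the charge on O4 would spread into the ring and onto the ring nitrogen. It expected the phthalimidomethyl group on the neighbouring carbon to stabilise the anion a little further. It concluded that the oxygen would be a much weaker nucleophile than a simple alkoxide. It assumed that the methyl carbon would offer almost no resistance to the approach.

The forecaster expected the anion and the chloromethane to attract each other and lie below the separated species before the main climb. It reasoned that the transition state should lie at about the energy of the separated reactants, perhaps slightly above it. The forecaster thought that joining two species into one should cost free energy. From all this it inferred a value for the barrier.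

The forecaster expected the step to release free energy since a strong carbon-oxygen bond would form. It judged that the transition state should be somewhat early to balanced. It expected C7-Cl1 to be stretched there and O4-C7 to stand well beyond its product length. It reasoned that a weaker nucleophile would need a closer approach than a bare alkoxide. It guessed a length for each of the two bonds.

Now look at the drawing itself. O4 sits on the ring carbon C9 and carries the negative charge, C7 is the methyl carbon, and Cl1 leaves as chloride; O4-C7 forms and C7-Cl1 breaks.

As drawn, the step is a substitution of halide by an aryloxide.

Behind both energies and geometries stands OrbMol v2, a neural network potential.

As for the energies, counting starts at the separated molecules, with gas-phase free energy (1 atm, 298 K, low modes after Grimme), if nothing else is said.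

The substrate and the chloromethane face a barrier that comes to 15.8 kcal/mol. The blind guess of 12.0 kcal/mol for the barrier was 3.8 kcal/mol too low. The path was traced from a single initial conformer.

Across the whole step the computation yields a -4.3 kcal/mol reaction energy between the separate, relaxed molecules of both sides.

What about the bonds themselves? On this question, bond orders (Wiberg) and charges were taken from GFN2-xTB. The saddle point shows an O4-C7 bond order of 0.37 in the transition state and a C7-Cl1 bond order of 0.50. Beside these stands a C9-O4 bond order of 1.32. The substrate has given up charge at the saddle point, and the chloromethane has taken up charge at the transition state.

Now the lengths you asked about. The chloromethane has a C7-Cl1 length of 1.81 Å at the start of the path. For this bond the computed structure has C7-Cl1 of length 2.26 Å at the saddle. The guess of 2.13 Å for C7-Cl1 turned out 0.13 Å too short.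

The product has an O4-C7 length of 1.44 Å at the end of the path. Set beside it stands O4-C7 measuring 2.00 Å at the saddle. The forecast of 1.98 Å for O4-C7 was 0.02 Å too short. The potential was trained to match ωB97M-V in def2-TZVPD.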